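How close can a forecast made from the structures alone come to the barrier and the transition state of this step?

The forecaster could see the structures and the bonds that change, along with the level and the medium; it could see no number of the calculation. The step as drawn is `C=C(C)[C:4](O)([OH:9])[CH3:6].[H]/[N:8]=[N:3]/[H]>>C=C(C)[C:4](O)=[O:9].[NH2:8][NH:3][CH3:6]`. Partner A is `C=C(C)[C:4]([CH3:6])(O)[OH:9]`, which bears H9, C4, C6 and O9, and partner B is `[H]/[N:8]=[N:3]/[H]`, which bears N3 and N8. Read the drawing patiently. C6 is the methyl carbon on C4, and H9 sits on O9. N8-H9 and C6-N3 form, H9-O9 and C6-C4 break, C4-O9 rises to a double bond, and N3-N8 drops to a single bond. At the transition state the reacting atoms form a ring of six atoms.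

The forecaster reasoned that a methyl group could not bridge two centres the way a hydrogen could. C6 should sit between C4 and N3 with its hydrogens flattened. It thought a carbon leaving group would be poor and a nitrogen of partner B would be only a modest nucleophile toward carbon. The forecaster judged that these costs would all reach the barrier. The forecaster expected both partial bonds to C6 to be long and comparable. It reasoned that C6-C4 should stand somewhat longer than C6-N3, since a carbon-carbon bond should be longer than a carbon-nitrogen bond. The forecaster judged that an exothermic step with a substitution-like methyl transfer would have a central transition state.

Now to the calculation. Unless something else is named, an energy here is an electronic energy at M06-2X/def2-TZVP on geometries from B3LYP-D3(BJ)/def2-SVP in the gas phase, and a barrier is counted from the complex of the two partners. For the whole step the calculation has a reaction energy in electronic energy between the minima at the two ends of the path at M06-2X/def2-TZVP//B3LYP-D3(BJ)/def2-SVP in the gas phase that comes to -23.9 kcal/mol. Begin the climb with the shapes that the two partners must take. The electronic distortion energy of partner A at B3LYP-D3(BJ)/def2-SVP in the gas phase, 117.9 kcal/mol, is larger than that of partner B, 3.3 kcal/mol. The 117.9 kcal/mol of electronic energy to distort partner A, the 3.3 kcal/mol of electronic energy to distort partner B and the electronic interaction energy of -72.0 kcal/mol between them add up to the barrier of 49.2 kcal/mol in electronic energy above the separated molecules at B3LYP-D3(BJ)/def2-SVP in the gas phase. Next comes a barrier of 75.1 kcal/mol in electronic energy above the complex of the two partners at M06-2X/def2-TZVP//B3LYP-D3(BJ)/def2-SVP in the gas phase. The blind forecast of 58.0 kcal/mol for the barrier in electronic energy above the complex of the two partners at M06-2X/def2-TZVP//B3LYP-D3(BJ)/def2-SVP in the gas phase came out 17.1 kcal/mol too low.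

Take the two bonds at C6 one at a time. The path carries the new bond to a C6-N3 distance of 1.45 Å at the product end of the path by way of a C6-N3 distance of 2.37 Å at the transition state. The forecast of 2.05 Å for C6-N3 came out 0.32 Å too short. The old bond starts from a C6-C4 distance of 1.53 Å at the reactant end of the path and stands at a C6-C4 distance of 2.17 Å at the transition state. The forecast of 2.12 Å for C6-C4 came out 0.05 Å too short, which counts as a hit. The guess that C6-C4 would stand longer than C6-N3 at the transition state does not hold: C6-N3 is the longer.

The hydrogen comes next. H9 begins on O9 with an H9-O9 distance of 0.98 Å at the reactant end of the path and reaches an H9-O9 distance of 1.50 Å at the transition state. N8 receives it with an N8-H9 distance of 1.09 Å, and the path ends with an N8-H9 distance of 1.03 Å at the product end of the path. The motion across the saddle point has a single imaginary frequency of 565i cm-1. Of the stretching of the four forming and breaking bonds in the imaginary mode, H9-O9 makes up 46%, and of the stretching of the four forming and breaking bonds in the imaginary mode, C6-C4 makes up 32%.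

How far has each bond come? The bond orders are of Wiberg's kind, in the IAO basis and the charges are IAO charges, at B3LYP-D3(BJ)/def2-SVP. Between the partners, partner B has given up 0.10 e of charge at the transition state, and partner A has taken up 0.10 e of charge at the transition state. H9-O9 stands at 74% of its change in bond order at the transition state, and N8-H9 stands at 73% of its change in bond order. C6-C4 stands at 54% of its change in bond order, and C6-N3 stands at 31% of its change in bond order. Along the path N8-H9 changes before C6-N3. The four forming and breaking bonds have made 58% of their change in bond order on average at the transition state. The blind forecast that the transition state would be central holds: the saddle point is central.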